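`CC[N+:2](=[CH2:1])[O-:5].N#Cc1cccc([C:4]#[CH:8])c1`

Read off the structures as drawn, C1, N2 and O5 form a chain. C1 is a methylene end, joined by a double bond to N2 and carrying two hydrogens. N2 carries the formal positive charge and an ethyl group, and the same nitrogen is bonded to O5, which carries the formal negative charge and no further substituent. The ethyl group therefore stands one bond away from both C1 and O5. In the other partner, C4 and C8 are the two carbons of a triple bond. C8 is the terminal carbon and carries one hydrogen. C4 carries a benzene ring, and that ring bears a cyano group in the meta position relative to the triple bond.

The step as drawn is `CC[N+:2](=[CH2:1])[O-:5].N#Cc1cccc([C:4]#[CH:8])c1>>CC[N:2]1[CH2:1][C:4](c2cccc(C#N)c2)=[CH:8][O:5]1`.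

The step drawn here, read from left to right, is a 1,3-dipolar cycloaddition of a nitrone to an alkyne.

Reading the two sides against each other, C1-C4 forms and O5-C8 forms, joining the two ends of the chain to the two carbons of the triple bond. C1-N2 drops to a single bond. C4-C8 is drawn triple on the left and double on the right. The right-hand side holds a five-membered ring, and the ethyl group and the substituted benzene ring both stand on it. In that ring C1 lies between N2 and C4, O5 lies between N2 and C8, and N2 and O5 stay bonded to each other.

What the drawings leave open is the energy of this change and the place of its transition state along the path. The setting, unless another is named: electronic energy, B3LYP-D3(BJ)/def2-SVP, the gas phase, with a barrier measured from the complex of the two partners. By bond order is meant the Wiberg bond order in the IAO basis, by charge the IAO charge.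

The atoms to look at are C1 and C4, and then O5 and C8. 25% into the stretch of the path in which the bonds change, the electronic energy at B3LYP-D3(BJ)/def2-SVP in the gas phase stands at 11.8 kcal/mol above the complex of the two partners; C1-C4 is 2.47 Å long (bond order 0.14), O5-C8 is 2.14 Å long (0.22).

Where does the transition state lie? The transition state comes at 41% of the stretch of the path in which the bonds change.

How far have the bond changes come at the transition state? Judged by how far the bond changes have come at the transition state, 32% on average (under 40% early, over 60% late), the transition state is early; the per cent of the stretch says where it lies on the way, which is another measure.

How high is the barrier of this step? In the calculation the step has a barrier of 14.5 kcal/mol at B3LYP-D3(BJ)/def2-SVP in the gas phase, in electronic energy, above the complex of the two partners, set beside a barrier of 17.8 kcal/mol at ωB97M-V/def2-TZVP//B3LYP-D3(BJ)/def2-SVP in the gas phase, in electronic energy, above the complex of the two partners. Along the path the bonds change in one stage.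

Look again at C1-C4 and O5-C8, the two new bonds of the ring. 98% into the stretch of the path in which the bonds change, the electronic energy at B3LYP-D3(BJ)/def2-SVP in the gas phase stands at 31.6 kcal/mol below the complex of the two partners; C1-C4 is 1.56 Å long (bond order 0.95), O5-C8 is 1.39 Å long (1.04).

The path goes on beyond the point at 98% of that stretch: the energy there is still 13.0 kcal/mol above the minimum at the product end of the path. The calculation gives a reaction energy of -44.6 kcal/mol at B3LYP-D3(BJ)/def2-SVP in the gas phase, in electronic energy, between the minima at the two ends of the path.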